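`CC[C:5]#[N+:3][CH2-:2].O=[N+]([O-])c1ccc([C:4]#[CH:8])cc1>>CC[C:5]1=[N:3][CH2:2][CH:8]=[C:4]1c1ccc([N+](=O)[O-])cc1`

`CC[C:5]#[N+:3][CH2-:2].COc1ccc([C:4]#[CH:8])cc1>>CC[C:5]1=[N:3][CH2:2][CH:8]=[C:4]1c1ccc(OC)cc1`

The two reactions drawn here belong to one class: read from left to right, each is a 1,3-dipolar cycloaddition of a nitrile ylide to an alkyne.

One group separates the two reactions: the 4-nitrophenyl member carries a nitro group at the place where the 4-methoxyphenyl member carries a methoxy group. The nitrile ylide is the same molecule in both members. Its chain runs from the methylene carbon C2 through the nitrogen N3 to C5, which bears an ethyl group. As drawn, C2 holds a formal negative charge, N3 holds a formal positive charge, and a triple bond joins N3 to C5. The alkyne in each member is terminal: C8 bears one hydrogen, and C4, at the other end of the triple bond, bears a benzene ring. Two bonds form in both members, C5-C4 and C2-C8, and no bond breaks. C4-C8, a triple bond in the alkyne, is a double bond in the product. The changed group stands on neither a reacting atom nor a neighbour of one: C4 bears the benzene ring, and the group sits further off, on the ring carbon para to the one bonded to C4. Each product contains a five-membered ring of one nitrogen atom and four carbon atoms. That ring holds one carbon-nitrogen double bond and one carbon-carbon double bond, and its methylene group stands next to the nitrogen. The ethyl group and the substituted benzene ring occupy adjacent ring carbons.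

Two barriers that lie 1.0 kcal/mol or less apart count as too close to call; for either member a barrier is the height above the separated molecules; all barriers here are electronic energies in the gas phase; the energies at both levels rest on the geometries optimised at B3LYP-D3(BJ)/def2-SVP.

The barriers at M06-2X/def2-TZVP are 4.8 kcal/mol for the 4-nitrophenyl member and 8.5 kcal/mol for the 4-methoxyphenyl member; between the two lies a gap of 3.7 kcal/mol, the 4-nitrophenyl member being the lower.

At ωB97M-V/def2-TZVP the barrier is 4.8 kcal/mol for the 4-nitrophenyl member and 7.9 kcal/mol for the 4-methoxyphenyl member; between the two lies a gap of 3.1 kcal/mol, the 4-nitrophenyl member being the lower.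

The barriers move by 0.0 kcal/mol for the 4-nitrophenyl member and by -0.6 kcal/mol for the 4-methoxyphenyl member between M06-2X/def2-TZVP and ωB97M-V/def2-TZVP; the 4-methoxyphenyl member's barrier less the 4-nitrophenyl member's makes a gap of +3.7 kcal/mol before the change and of +3.1 kcal/mol after, a move of 0.6 kcal/mol.

Over 173 counted pairs, made of 185 reactions of this class, a gap moves by 0.2 kcal/mol in the median where a barrier moves by 0.4 kcal/mol (sizes alone), and by 0.3 kcal/mol or less in eight pairs of ten; of the 101 pairs whose gap is called at M06-2X/def2-TZVP, the order is kept at ωB97M-V/def2-TZVP by 97, turned round by none and too close to call for 4; the count holds this pair too.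

Should a further pair of this class come up, carry the gap over from M06-2X/def2-TZVP to ωB97M-V/def2-TZVP unchanged and allow 0.3 kcal/mol, which covers eight cases of ten; a single barrier is another matter: its median move, 0.4 kcal/mol, is at least twice the gap's, 0.2 kcal/mol; what is counted is how the change of level carries through a pair, not the error of either level.

This pair's own move of the gap, 0.6 kcal/mol, lies beyond the 0.3 kcal/mol of eight in ten; the pair's order holds: the 4-nitrophenyl member has the lower barrier at M06-2X/def2-TZVP and at ωB97M-V/def2-TZVP.

How often such an estimate holds was counted on some computed cases of the class; for further cases it may hold less often.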